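`CC(=O)[C:4]1=[C:6](C(C)(C)C)[O:7][C:5](=[O:10])[C:3]1=[O:8]`

An acetyl group on C4 and a tert-butyl group on C6 are the two carbon substituents of the ring in `CC(=O)[C:4]1=[C:6](C(C)(C)C)[O:7][C:5](=[O:10])[C:3]1=[O:8]>>CC(=O)[C:4]([C:6](C(C)(C)C)=[O:7])=[C:3]=[O:8].[C-:5]#[O+:10]`. The step drawn here, read from left to right, is a loss of carbon monoxide from a furan-2,3-dione to an alpha-oxoketene. The reactant, `CC(=O)[C:4]1=[C:6](C(C)(C)C)[O:7][C:5](=[O:10])[C:3]1=[O:8]`, carries no formal charge. Its ring has five members. Going round it, C4 is joined by a double bond to C6, C6 by a single bond to the ring oxygen O7, O7 to C5, C5 to C3, and C3 back to C4. No ring atom bears a hydrogen. C6 thus carries the ring oxygen O7 and the tert-butyl group, and C4 carries the acetyl group. C5 bears the carbonyl oxygen O10 and is bonded to O7, so it is the carbonyl carbon of a cyclic ester. C3 bears the carbonyl oxygen O8 and stands between C5 and C4, so it is a ketone carbon. The two carbonyl carbons C5 and C3 are directly bonded.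

Two bonds break: O7-C5 and C5-C3. These are the two ring bonds of C5, so C5 departs with O10 as carbon monoxide, `[C-:5]#[O+:10]`, and C5-O10 rises to a triple bond. Carbon monoxide is drawn with a formal negative charge on C5 and a formal positive charge on O10. In the same step, O7-C6 rises to a double bond, C4-C6 drops to a single bond and C3-C4 rises to a double bond. The open chain of `CC(=O)[C:4](=[C:3]=[O:8])[C:6](=[O:7])C(C)(C)C` carries a ketene at C3, which is double-bonded to C4 and O8, and a ketone at C6, which bears the tert-butyl group.

Electronic energies in the gas phase, barriers from the reactant at its lowest located minimum; both levels on geometries from B3LYP-D3(BJ)/def2-SVP. At B3LYP/def2-SVP this step's barrier is 33.9 kcal/mol, at B3LYP-D3(BJ)/def2-SVP 33.2 kcal/mol: a move by -0.7 kcal/mol. The class's own record, 219 steps computed alike: a median move of -0.5 kcal/mol, eight of ten from -1.0 kcal/mol to -0.2 kcal/mol: this step lies inside that span. A small median move, -0.5 kcal/mol: on a next step of this class computed alike allow for 0.5 kcal/mol around the barrier at B3LYP/def2-SVP with the median added: so near the sum came to the barrier at B3LYP-D3(BJ)/def2-SVP in eight of ten or more of these steps. For this step the sum is 33.4 kcal/mol and the barrier at B3LYP-D3(BJ)/def2-SVP 33.2 kcal/mol: 0.2 kcal/mol apart, within the allowance.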